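Which bonds have to be made and which broken, label by label, can be read from the step as drawn: `C=CC[N+:2](=[CH2:8])[O-:1].C[C:9]#[C:6]Br>>C=CC[N:2]1[CH2:8][C:9](C)=[C:6](Br)[O:1]1`. As drawn, from left to right, this step is a 1,3-dipolar cycloaddition of a nitrone to an alkyne. On the left stand two molecules. The nitrone `C=CC[N+:2](=[CH2:8])[O-:1]` has a formal positive charge on its nitrogen N2, which carries an allyl group, a double bond to the methylene carbon C8 and a single bond to O1, the oxygen with the formal negative charge. The alkyne `C[C:9]#[C:6]Br` is a chain of three carbons; its triple bond joins C9, which bears the methyl group, to C6, which bears the bromine. On the right stands one molecule, `C=CC[N:2]1[CH2:8][C:9](C)=[C:6](Br)[O:1]1`, with no formal charges. Two bonds form: C8-C9 joins the methylene end of the nitrone to the methyl-bearing alkyne carbon, and O1-C6 joins the nitrone oxygen to the bromine-bearing alkyne carbon. No pair of atoms is parted outright. C8-N2 drops to a single bond, and C9-C6 drops to a double bond. The product contains a ring of five atoms, in the sequence N2, C8, C9, C6, O1. The energies are electronic, in the gas phase; by reaction energy is meant the difference between the separate, relaxed molecules of the two sides; both levels are run on one set of geometries, from B3LYP-D3(BJ)/def2-SVP. From M06-2X/def2-TZVP to ωB97M-V/def2-TZVP this step's reaction energy goes from -51.3 kcal/mol to -54.3 kcal/mol; that is a shift of -3.0 kcal/mol. Over 416 counted steps of this class, shifts run from -3.7 kcal/mol to -1.9 kcal/mol in eight cases of ten, with a median of -2.8 kcal/mol; this step is among those counted and lies inside that span. As to a further step of the class, the estimate of the reaction energy at ωB97M-V/def2-TZVP is the value at M06-2X/def2-TZVP less 2.8 kcal/mol, with a margin of 0.9 kcal/mol, as far as that span reaches from the median; such a margin covers the move from one level to the other and says nothing of the error left at the second. On this step: -51.3 kcal/mol less 2.8 kcal/mol gives -54.1 kcal/mol; at ωB97M-V/def2-TZVP the calculation gives -54.3 kcal/mol; the difference, 0.2 kcal/mol, is inside the margin.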